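Look first at the groups on the reacting atoms in this step, as drawn: `CC[N+:3](=[CH2:9])[O-:8].CN(C)C(=O)[C:2]#[N:1]>>CC[N:3]1[CH2:9][N:1]=[C:2](C(=O)N(C)C)[O:8]1`. The step drawn here, read from left to right, is a 1,3-dipolar cycloaddition of a nitrone to a cyano group. What is each molecule? On the left, `[CH2:9]=[N+:3]([O-:8])CC` is the nitrone: an ethyl group stands on N3, which carries a positive formal charge, C9 is a methylene end, and O8 carries a negative formal charge. Beside it, `CN(C)C(=O)[C:2]#[N:1]` holds the cyano group, with C2 and N1 joined by a triple bond and the carbonyl carbon of the dimethylamide group attached at C2. Which atoms react? In the nitrone you take C9 and O8, the two ends of the three-atom unit around N3; in the second molecule you take N1 and C2. And what stands on the right? There you find one neutral molecule, `CC[N:3]1[CH2:9][N:1]=[C:2](C(=O)N(C)C)[O:8]1`, built on a ring of five atoms. Which bonds are new? Two bonds form: C9-N1 joins the methylene end to the cyano nitrogen, and O8-C2 joins the nitrone oxygen to the cyano carbon. What is gone? Of the drawn connections, none breaks. C9-N3 drops to a single bond, and N1-C2, a triple bond in the cyano group, is a double bond in the ring.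

Each reaction energy is the difference between the separate, relaxed molecules of the two sides: what the product side has, less what the reactant side has; energies, geometries and harmonic frequencies alike come from B3LYP-D3(BJ)/def2-SVP, gas phase; throughout this class two molecules become one. In electronic energy the reaction energy is -27.0 kcal/mol, with zero-point energy -23.2 kcal/mol: this step's correction comes to +3.8 kcal/mol. Joining two molecules into one turns part of their free motion into vibrations; each vibration holds zero-point energy even at absolute zero, and the product side carries more of that energy. Across all classes, over 22,029 computed steps in which two molecules become one (none larger than 28 non-hydrogen atoms), around a median of +4.5 kcal/mol, four in five of the corrections lie from +3.4 kcal/mol to +5.6 kcal/mol; so a step of no known class is estimated by its electronic reaction energy plus 4.5 kcal/mol, with 1.1 kcal/mol as the margin. That margin comes from the classes counted, most of them cycloadditions, and holds less often outside them. Within the class, over 67 counted steps, the correction has its median at +3.6 kcal/mol; +3.3 kcal/mol to +3.8 kcal/mol holds four of five; the step told here stands at the upper end of that range. To estimate the reaction energy with zero-point energy of a further step of this class, add 3.6 kcal/mol to its electronic reaction energy and allow 0.3 kcal/mol, that range's farthest reach from its median; it is the correction's spread that the margin measures: how accurate the reaction energy is at this level is another matter. Here the rule by the count of molecules yields -22.5 kcal/mol and the calculation -23.2 kcal/mol: a gap of 0.7 kcal/mol, inside that rule's margin of 1.1 kcal/mol. By the class's median, -27.0 kcal/mol plus 3.6 kcal/mol, the estimate for this step is -23.4 kcal/mol: a gap of 0.2 kcal/mol to the computed -23.2 kcal/mol, inside the class's margin of 0.3 kcal/mol; on this step the class's rule is the closer of the two.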